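`CC[C@:4]1(C)[CH2:9][CH:1]=[N:3]1>>CC/[C:4](C)=[N:3]\[CH:1]=[CH2:9]`

`C[C@:4]1(c2ccccc2)[CH2:9][CH:1]=[N:3]1>>C/[C:4](c1ccccc1)=[N:3]/[CH:1]=[CH2:9]`

Each of the two reactions drawn here, read from left to right, is a four-electron ring opening of a 1-azetine.

Single change between the two structures: the ethyl member carries an ethyl group on C4 where the phenyl member carries a phenyl group. Everything else in the two drawings is shared, so I describe it once. Each reactant is a four-membered ring made of C4, C9, C1 and N3, with nitrogen as its one heteroatom. C4 has four non-hydrogen neighbours: N3, C9, a methyl group and the varied group. C9 is a ring methylene carbon. C1 bears one hydrogen and is double-bonded to N3. As drawn, one bond breaks, C9-C4, and no new bond forms between separate atoms. Then C1-N3 drops to a single bond, C9-C1 rises to a double bond, and N3-C4 rises to a double bond. Note for later: the varied group sits directly on C4, an atom at one end of the bond that breaks. The products are open-chain imines. In each, N3 carries a vinyl group built from C1 and C9, and C4 keeps its methyl group and its varied group: ethyl in the ethyl member, phenyl in the phenyl member.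

For either member a barrier is the height above the reactant at its lowest located minimum; the numbers compared are barriers at B3LYP-D3(BJ)/def2-SVP in the gas phase; no structure is optimised anew for the other kind of energy: geometries and harmonic frequencies are those of B3LYP-D3(BJ)/def2-SVP; which barrier is the lower is said only for gaps over 1.0 kcal/mol; a free energy here means 298.15 K and an ideal gas at 1 atm for every molecule.

In electronic energy one finds a barrier of 34.1 kcal/mol for the ethyl member and of 32.9 kcal/mol for the phenyl member; between the two lies a gap of 1.2 kcal/mol, the phenyl member being the lower.

In free energy, the ethyl member has a barrier of 31.7 kcal/mol and the phenyl member one of 30.5 kcal/mol; the gap is 1.2 kcal/mol, and the lower barrier is the phenyl member's.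

From electronic energy to free energy the ethyl member's barrier moves by -2.4 kcal/mol and the phenyl member's by -2.4 kcal/mol; the gap, the phenyl member's barrier less the ethyl member's, stays at -1.2 kcal/mol: unchanged to the tenth.

Taking the counted pairs of the class together, 399 pairs of 336 reactions, the same change of the kind of energy moves a barrier by 1.6 kcal/mol in the median and a pair's gap by 0.3 kcal/mol, sizes without sign; eight of ten gaps move by 0.7 kcal/mol or less; of the 266 pairs whose gap is called in electronic energy, the order in free energy is the same in 251, the reverse in none and too close to call in 15; the count takes in this pair too.

If a further pair of this class is in question, the gap in free energy is estimated as the gap in electronic energy, plus or minus 0.7 kcal/mol in eight cases of ten; a single barrier is another matter: its median move, 1.6 kcal/mol, is at least twice the gap's, 0.3 kcal/mol; these numbers are on the change of the kind of energy alone, not on how true the harmonic treatment is.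

This pair's own move of the gap, 0.0 kcal/mol, lies within the 0.7 kcal/mol that covers eight cases of ten; the pair's order holds: the phenyl member has the lower barrier in electronic energy and in free energy.

How often such an estimate holds was counted on some computed cases of the class; for further cases it may hold less often.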